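`CC[C@H]1[C@H](C=O)[C@@:3]2(C)[N:6]=[CH:1][C@@H:5]1[N:8]=[N:7]2`

A: Start at the two bridgeheads. C3 carries a methyl group and is bonded to N6 and N7, and the ring carbon beside it holds the aldehyde group. C5 carries a hydrogen and is bonded to C1 and N8, and the ring carbon beside it holds the ethyl group.

B: What links the two?

A: Three two-atom bridges: N6 and C1, N7 and N8, and the two ring carbons with the substituents. The step as drawn is `CC[C@H]1[C@H](C=O)[C@@:3]2(C)[N:6]=[CH:1][C@@H:5]1[N:8]=[N:7]2>>CC[C@H]1[C@H](C=O)[C:3](C)=[N:6][CH:1]=[CH:5]1.[N:8]#[N:7]`.

B: Which bonds have to change?

A: C3-N7 and N8-C5 break, and N7-N8 leaves as dinitrogen with a triple bond. C3-N6 rises to a double bond, C5-C1 rises to a double bond, and C1-N6 drops to a single bond. The ring left behind has six atoms.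

B: What did the forecaster make of that from the structures alone?

A: The forecaster reasoned that the nitrogen triple bond should drive the step hard and that the transition state should sit early.

B: And the barrier?

A: The forecaster argued that conjugation gained in the product should ease the climb.

B: Would the two breaking bonds go in step?

A: The forecaster expected C3-N7 to run ahead of N8-C5. The forecaster reasoned that alkyl substitution at C3 should stabilise the electron density left behind.

B: Would anything be met on the way?

A: The forecaster pictured one continuous stage through a single transition state, with no intermediate.

B: Then on to the calculation. What footing does it stand on?

A: The level is B3LYP-D3(BJ)/def2-SVP in the gas phase and the energies are given in electronic energy, unless something else is named; a barrier is counted from the minimum at the reactant end of the path. Bond orders are Wiberg bond orders in the IAO basis and charges are IAO charges.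

B: Walking from the reactant end, where does the transition state lie?

A: The transition state lies at 27% of the stretch of the path in which the bonds change. The blind forecast that the transition state would be early holds: judged by how far the bond changes have come, the transition state is early.

B: What is there to see in the molecule at that point? Look at the two breaking bonds.

A: Here the calculation shows that at 27% of the stretch of the path in which the bonds change the electronic energy at B3LYP-D3(BJ)/def2-SVP in the gas phase is 7.6 kcal/mol above the minimum at the reactant end of the path, with C3-N7 at 1.82 Å (bond order 0.56), N8-C5 at 1.83 Å (0.58).

B: How high is that climb as a barrier?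

A: The computed climb comes out as a 7.6 kcal/mol barrier in electronic energy above the minimum at the reactant end of the path at B3LYP-D3(BJ)/def2-SVP in the gas phase. Alongside it stands an 11.1 kcal/mol barrier in electronic energy above the minimum at the reactant end of the path at ωB97M-V/def2-TZVP//B3LYP-D3(BJ)/def2-SVP in the gas phase. On the height, the blind forecast of 28.0 kcal/mol for the barrier in electronic energy above the minimum at the reactant end of the path at B3LYP-D3(BJ)/def2-SVP in the gas phase was 20.4 kcal/mol too high.

B: Do C3-N7 and N8-C5 part one after the other?

A: C3-N7 and N8-C5 are about equally far along at the transition state. C3-N7 is half changed at 33% of the stretch of the path in which the bonds change, and N8-C5 is half changed at 34% of that stretch. The sequence: the blind forecast that C3-N7 would change before N8-C5 along the path does not hold: along the path C3-N7 and N8-C5 change together.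

B: Past the saddle point, what do the same two bonds look like on the way to the product end?

A: Next along the path, at 75% of the stretch of the path in which the bonds change the electronic energy at B3LYP-D3(BJ)/def2-SVP in the gas phase is 12.6 kcal/mol below the minimum at the reactant end of the path, with C3-N7 at 2.30 Å (bond order 0.10), N8-C5 at 2.32 Å (0.11).

B: And the shape of the whole path?

A: The blind forecast that the path would run in one stage holds: along the path the bonds change in one stage.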